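The ylide `[CH2-:4]/[N+:1](C)=[CH:8]\C(C)C` bears an isopropyl group on C8, a methyl group on N1 and a methylene end at C4. Its partner in the chloro member is the alkyne `[CH:7]#[C:6]Cl`, whose C6 holds the chlorine and whose C7 holds a hydrogen; the methylthio member has the alkyne `[CH:7]#[C:6]SC`, with a methylthio group on C6. The chloro reaction as drawn is `CC(C)/[CH:8]=[N+:1](/C)[CH2-:4].Cl[C:6]#[CH:7]>>CC(C)[C@@H:8]1[N:1](C)[CH2:4][CH:7]=[C:6]1Cl`: C8-C6 and C4-C7 form in the same step and close a five-membered ring through N1. The group that varies stands directly on C6, an atom that gains a bond.

The forecaster reasoned that an electron-rich ylide would respond chiefly to how low the empty orbital of the alkyne sat and how the group on C6 distorted the triple bond. The forecaster thought that chlorine would activate the alkyne by induction alone. The forecaster expected the lone pairs of sulfur to donate into the triple bond, but it reasoned that low-lying orbitals on sulfur would accept density as C8-C6 formed. The forecaster judged that this accepting role would outweigh the donation. It concluded that the methylthio alkyne would have the lower barrier, and it guessed a size for the gap.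

What follows is electronic energy at ωB97M-V/def2-TZVP on geometries from B3LYP-D3(BJ)/def2-SVP in the gas phase, with each barrier counted from the separated molecules, wherever nothing else is named. The blind forecast that the methylthio member would have the lower barrier holds: the barrier in electronic energy above the separated molecules at ωB97M-V/def2-TZVP//B3LYP-D3(BJ)/def2-SVP in the gas phase for the chloro member, -0.2 kcal/mol, is higher than that for the methylthio member, -3.4 kcal/mol. On the gap between the two members, the blind forecast of 2.0 kcal/mol for the gap by which the methylthio member would lie below the other, both barriers taken in electronic energy above the separated molecules at ωB97M-V/def2-TZVP//B3LYP-D3(BJ)/def2-SVP in the gas phase, came out 1.2 kcal/mol too small, which counts as a hit. On passing from the chloro group to the methylthio group, the calculation finds that the barrier in electronic energy above the separated molecules at ωB97M-V/def2-TZVP//B3LYP-D3(BJ)/def2-SVP in the gas phase of the methylthio member lies 3.2 kcal/mol below that of the chloro member. For comparison, the barrier in electronic energy above the separated molecules at B3LYP-D3(BJ)/def2-SVP in the gas phase for the chloro member, -3.3 kcal/mol, is higher than that for the methylthio member, -6.9 kcal/mol.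

Bond orders are Wiberg bond orders in the IAO basis and charges are IAO charges, at B3LYP-D3(BJ)/def2-SVP. Along the path, the transition state is early in both members. At the carbon that bears the varied group, C8-C6 at the transition state of the methylthio member, 2.67 Å, is longer than that bond at the transition state of the chloro member, 2.56 Å. The other new bond runs to the unsubstituted alkyne carbon, where C4-C7 at the transition state of the chloro member, 2.66 Å, is longer than that bond at the transition state of the methylthio member, 2.46 Å. Within the chloro member, C4-C7 at the transition state of the chloro member, 2.66 Å, is longer than C8-C6, 2.56 Å, and C8-C6 and C4-C7 are about equally far along at the transition state of the chloro member. Within the methylthio member, C4-C7 at the transition state of the methylthio member, 2.46 Å, is shorter than C8-C6, 2.67 Å. On the reacting carbon that holds the group, the charge on C6 at the transition state of the methylthio member, -0.26 e, is more negative than that at the transition state of the chloro member, -0.15 e. Across the remaining reacting carbons, the two members are about the same in the charge on C8, the charge on C4 and the charge on C7, all at the transition state. Once the ring is closed, the reaction energy in electronic energy between the separate, relaxed molecules of the two sides at ωB97M-V/def2-TZVP//B3LYP-D3(BJ)/def2-SVP in the gas phase for the methylthio member, -89.7 kcal/mol, is higher than that for the chloro member, -94.6 kcal/mol.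

Does the C8-C6 distance go along with the barrier here?

In this pair the lower barrier in electronic energy above the separated molecules at ωB97M-V/def2-TZVP//B3LYP-D3(BJ)/def2-SVP in the gas phase goes with the longer C8-C6 distance at the transition state.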